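`C[C:6](=[O:4])[C@H:5](c1ccccn1)[SiH:2](C)C`

Draw the 2-pyridyl member and look at C5: `C[C:6](=[O:4])[C@H:5](c1ccccn1)[SiH:2](C)C`. C5 carries a hydrogen, the pyridine ring, the silicon Si2 with its two methyl groups, and the carbonyl carbon C6. C6 holds the carbonyl oxygen O4 and a methyl group. The ring joins C5 through the carbon next to the ring nitrogen. In the 3-pyridyl member, `C[C:6](=[O:4])[C@H:5](c1cccnc1)[SiH:2](C)C`, one ring carbon stands between the point of attachment and the nitrogen. That is the whole change, and it sits on C5, an atom that loses its bond to silicon.

The step as drawn is `C[C:6](=[O:4])[C@H:5](c1ccccn1)[SiH:2](C)C>>C/[C:6]([O:4][SiH:2](C)C)=[CH:5]\c1ccccn1`. Reading it off, Si2-O4 forms and Si2-C5 breaks, while C5-C6 rises to a double bond and C6-O4 drops to a single bond.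

From the structures one would expect negative charge to gather on C5 while silicon leaves it. The forecaster reasoned that the 2-pyridyl ring could pass this charge onto its nitrogen. The forecaster thought that the 3-pyridyl nitrogen could pull only through the bonds. The forecaster pictured the 2-pyridyl nitrogen lending its lone pair to silicon at the transition state. The forecaster concluded that the 2-pyridyl member would have the lower barrier, and it guessed a size for the gap.

Barriers are counted from the reactant at its lowest located minimum; unless something else is named they are given in electronic energy, in the gas phase, at ωB97M-V/def2-TZVP//B3LYP-D3(BJ)/def2-SVP. The blind forecast that the 2-pyridyl member would have the lower barrier holds: the barrier in electronic energy above the reactant at its lowest located minimum at ωB97M-V/def2-TZVP//B3LYP-D3(BJ)/def2-SVP in the gas phase for the 2-pyridyl member, 25.1 kcal/mol, is lower than that for the 3-pyridyl member, 27.0 kcal/mol. Concerning the size of the gap, the blind forecast of 3.0 kcal/mol for the gap by which the 2-pyridyl member would lie below the other, both barriers taken in electronic energy above the reactant at its lowest located minimum at ωB97M-V/def2-TZVP//B3LYP-D3(BJ)/def2-SVP in the gas phase, came out 1.1 kcal/mol too large, which counts as a hit. Across the pair, the barrier in electronic energy above the reactant at its lowest located minimum at ωB97M-V/def2-TZVP//B3LYP-D3(BJ)/def2-SVP in the gas phase of the 3-pyridyl member lies 1.9 kcal/mol above that of the 2-pyridyl member.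

Now the two transition states. The group that was changed stands on C5. The bond to ask about next is Si2-C5, and then Si2-O4. By bond order is meant the Wiberg bond order in the IAO basis, at B3LYP-D3(BJ)/def2-SVP. Set side by side, the two members are about the same in the mean share of their change in bond order that the two forming and breaking bonds have made, the share of its change in bond order that Si2-O4 has made, the share of its change in bond order that Si2-C5 has made and the synchronicity, all at the transition state. On the path from reactant to product, the transition state is central in both members.

The step ends at `C/C(=C\c1ccccn1)O[SiH](C)C` and `C/C(=C\c1cccnc1)O[SiH](C)C`, and the reaction energy in electronic energy between the separate, relaxed molecules of the two sides at ωB97M-V/def2-TZVP//B3LYP-D3(BJ)/def2-SVP in the gas phase for the 2-pyridyl member, -9.3 kcal/mol, and that for the 3-pyridyl member, -8.9 kcal/mol, are about the same. Last comes a second pair of barriers: the barrier in electronic energy above the reactant at its lowest located minimum at B3LYP-D3(BJ)/def2-SVP in the gas phase for the 3-pyridyl member, 29.7 kcal/mol, is higher than that for the 2-pyridyl member, 27.0 kcal/mol.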